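The bonds to make and to change in `C1COC([C:1](C2OCCO2)=[O+:6][O-:9])O1>>C1COC([C:1]2(C3OCCO3)[O:9][O:6]2)O1` are C1-O9, which forms, and C1-O6, which drops to a single bond. The step drawn here, read from left to right, is a closure of a carbonyl oxide to a dioxirane. The reactant is a neutral molecule drawn with two formal charges: O6 carries the positive charge and O9, the terminal oxygen, the negative one. C1 is double-bonded to O6, and O6 is singly bonded to O9. Beyond O6, C1 carries two identical substituents, each a five-membered ring of three carbons and two oxygens. Each ring is attached through its carbon between the two ring oxygens, and that carbon bears one hydrogen. C1 itself bears no hydrogen. What is new in the product is a three-membered ring of C1, O6 and O9. O6 and O9 now bear no formal charge, and C1 has four single bonds: one to each ring oxygen of the new ring and one to each five-membered ring. Barriers from the reactant at its lowest located minimum, in electronic energy, in the gas phase, on geometries optimised at B3LYP-D3(BJ)/def2-SVP. At M06-2X/def2-TZVP this step's barrier is 19.3 kcal/mol, at ωB97M-V/def2-TZVP 16.6 kcal/mol: a move by -2.7 kcal/mol. Eight of ten of the 32 steps of its class computed alike show a move between -2.8 kcal/mol and -2.3 kcal/mol, with a median of -2.5 kcal/mol: this step lies inside that span. What carries over to a next step computed alike is the barrier at M06-2X/def2-TZVP plus the class's median, with an allowance of 0.3 kcal/mol, as an estimate of the barrier at ωB97M-V/def2-TZVP: eight of ten or more of the counted steps lay inside. Taken as it is, this step's barrier at M06-2X/def2-TZVP misses the one at ωB97M-V/def2-TZVP by 2.7 kcal/mol; with the median added the sum reads 16.8 kcal/mol and misses by 0.2 kcal/mol: within the allowance. This step is itself among the 32 steps counted.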